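The bonds to make and break are named by the labels of `C[Se@@:7](=[O:8])[C:4](C)(CC1CCC1)[CH3:2]>>C[Se:7][OH:8].C[C:4](CC1CCC1)=[CH2:2]`: H2-O8 forms, while H2-C2 and C4-Se7 break. As drawn, from left to right, this step is a selenoxide syn elimination. The reactant `C[Se@@:7](=[O:8])[C:4](C)([CH3:2])CC1CCC1` has a selenium atom, Se7, that carries a methyl group, the doubly bonded oxygen O8 and the carbon C4, and Se7 is drawn as a stereocentre. C4 bears no hydrogen: its four neighbours are Se7, a methyl group, C2 and a methylene group. C2 is itself a methyl carbon, and H2 is one of its three hydrogens. O8 stands two bonds from C4, through Se7. The methylene group links C4 to a cyclobutane ring. C2-C4 rises to a double bond. Two molecules result: in `C[Se:7][OH:8]` O8 bears the former H2 and has a single bond to Se7, and in `[CH2:2]=[C:4](C)CC1CCC1` C2 is the methylene end of the new double bond, with C4 as its inner carbon. Barriers from the reactant at its lowest located minimum, in electronic energy, in the gas phase, on geometries optimised at B3LYP-D3(BJ)/def2-SVP. From M06-2X/def2-TZVP to ωB97M-V/def2-TZVP this step's barrier goes from 25.0 kcal/mol to 25.4 kcal/mol: by +0.4 kcal/mol. The median move among 151 steps of its class computed alike is +0.7 kcal/mol; the middle eight tenths reach from +0.4 kcal/mol to +1.1 kcal/mol: this step lies at the lower edge of that span. For a next step of this class computed alike, add the class's median to its barrier at M06-2X/def2-TZVP and allow 0.4 kcal/mol either way for the barrier at ωB97M-V/def2-TZVP: it held in eight of ten or more of these steps. If nothing is added, this step's barrier at M06-2X/def2-TZVP is 0.4 kcal/mol off the one at ωB97M-V/def2-TZVP; the sum with the median, 25.7 kcal/mol, is 0.3 kcal/mol off, within the allowance. This step is one of the 151 steps counted.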